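Notes to self, reading the groups off the drawing: `CC[C:5]([C-:2](C#N)[N+:6](C1CC1)=[CH2:7])=[O:1]>>CC[C:5]1=[C:2](C#N)[N:6](C2CC2)[CH2:7][O:1]1`. C7 is a methylene end on N6, and N6 also carries a cyclopropyl group and the formal plus charge. C2, with the formal minus charge, sits between N6 and C5 and carries the cyano group. C5 holds an ethyl group and is double-bonded to O1.

As drawn, from left to right, this step is a ring closure of an acyl azomethine ylide to a 4-oxazoline.

One bond forms as drawn, C7-O1, and no bond breaks. The product has a five-membered ring made of O1, C5, C2, N6 and C7. In the drawing, N6-C7 drops to a single bond, C5-O1 drops to a single bond, and C2-C5 rises to a double bond.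

Open questions: how long is C7-O1 at the saddle point, how far has it come, and how far have the other three bonds moved? The bond orders are of Wiberg's kind, in the IAO basis and the charges are IAO charges, at B3LYP-D3(BJ)/def2-SVP.

The optimised transition state has C7-O1 measuring 2.04 Å at the transition state, against C7-O1 measuring 1.45 Å at the product end of the path. The new bond shows a C7-O1 bond order of 0.37 at the transition state, and C7-O1 stands at 33% of its change in bond order. And the three bonds around the ring? Here the structure has a C2-C5 bond order of 1.35, an N6-C7 bond order of 1.44 and a C5-O1 bond order of 1.44.

What happens to the charges on the two ends of the new bond? C7 carries a charge of -0.19 e on C7 at the reactant end of the path and a charge of -0.02 e on C7 at the transition state. O1 carries a charge of -0.48 e on O1 at the reactant end of the path and a charge of -0.45 e on O1 at the transition state.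

Where does the saddle point lie between the two ends? This is an early transition state, and the path has a single stage.

Now the energy. Energies are given in electronic energy at ωB97M-V/def2-TZVP//B3LYP-D3(BJ)/def2-SVP in the gas phase and a barrier is counted from the reactant at its lowest located minimum, unless something else is named. The climb comes out as a 7.5 kcal/mol barrier at ωB97M-V/def2-TZVP//B3LYP-D3(BJ)/def2-SVP in the gas phase, in electronic energy, above the reactant at its lowest located minimum. Where does the step end? The calculation gives a reaction energy of -12.3 kcal/mol at ωB97M-V/def2-TZVP//B3LYP-D3(BJ)/def2-SVP in the gas phase, in electronic energy, between the reactant and the product, each at its lowest located minimum.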